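`COC(=O)[C@@:1]12[C@](C)(C=O)C[C@@H:2]([CH:3]=[N:9]1)[N:8]=[N:7]2>>COC(=O)[C:1]1=[N:9][CH:3]=[CH:2]C[C@@]1(C)C=O.[N:8]#[N:7]`

`COC(=O)[C@:1]12[C@@](C)(CO)C[C@H:2]([CH:3]=[N:9]1)[N:8]=[N:7]2>>COC(=O)[C:1]1=[N:9][CH:3]=[CH:2]C[C@]1(C)CO.[N:8]#[N:7]`

One class holds both reactions shown: taken from left to right as drawn, either one is a retro-Diels-Alder loss of dinitrogen from the bridged adduct of an azine and an alkene or allene.

The single change between the two structures is one group: the formyl member carries a formyl group where the hydroxymethyl member carries a hydroxymethyl group. On the left-hand side of each reaction stands a bridged cage. Its two bridgehead carbons, C1 and C2, are linked by three bridges of two atoms each. In one bridge, N7 and N8 are doubly bonded to each other, with N7 on C1 and N8 on C2. In the second, N9 and C3 are doubly bonded to each other, with N9 on C1 and C3 on C2. The third is a carbon pair: a quaternary carbon on C1 and a methylene carbon on C2. C1 also bears a methyl ester group. The right-hand side has two molecules: dinitrogen and a six-membered ring holding one nitrogen. The bonds C1-N7 and N8-C2 are gone. N7-N8 is a triple bond on the right-hand side, in the dinitrogen. C1-N9 rises to a double bond, C2-C3 rises to a double bond, and C3-N9 drops to a single bond. The changed group sits on the quaternary carbon, next to C1, on both sides of both reactions.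

The reaction energies compared are electronic ones, for the gas phase; either member's reaction energy is a difference between the separate, relaxed molecules of the two sides: right-hand side less left-hand side; lower means further towards the negative; at 1.0 kcal/mol or less apart, two reaction energies are too close to call; at neither level is a structure relaxed again: reactants and products stand as optimised at B3LYP-D3(BJ)/def2-SVP.

The formyl member's reaction energy at M06-2X/def2-TZVP amounts to -39.1 kcal/mol, the hydroxymethyl member's to -37.9 kcal/mol; the difference comes to 1.2 kcal/mol, and the lower value belongs to the formyl member.

For the reaction energy at ωB97M-V/def2-TZVP the calculation returns -36.6 kcal/mol for the formyl member and -36.0 kcal/mol for the hydroxymethyl member: too close to call, the difference being 0.6 kcal/mol.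

The hydroxymethyl member's reaction energy less the formyl member's equals the energy of an exchange on paper, in which the hydroxymethyl member's reaction runs forwards and the formyl member's backwards.

The shifts from M06-2X/def2-TZVP to ωB97M-V/def2-TZVP are +2.5 kcal/mol (the formyl member) and +1.9 kcal/mol (the hydroxymethyl member); with its sign, the difference is +1.2 kcal/mol before and +0.6 kcal/mol after the change, 0.6 kcal/mol apart.

Within the class (416 counted pairs from 385 reactions), a reaction energy shifts by 2.0 kcal/mol in the median, a difference by 0.2 kcal/mol (sizes only); eight in ten differences change by 0.3 kcal/mol at most; for the 201 pairs that can be ranked at M06-2X/def2-TZVP, the ranking at ωB97M-V/def2-TZVP is the same in 183, reversed in none and too close to call in 18; this pair was itself counted for the class.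

In the case of one more pair from this class, take the difference as it stands at M06-2X/def2-TZVP and use that value at ωB97M-V/def2-TZVP: eight pairs out of ten stay within 0.3 kcal/mol; of the 201 ranked pairs the ranking survives in 183; for a single reaction energy the median shift is 2.0 kcal/mol: at least twice a difference's 0.2 kcal/mol; agreement between the two settings is counted; the accuracy of either level is a separate matter.

For this pair the rule is off by 0.6 kcal/mol, a miss outside the 0.3 kcal/mol that covers eight pairs in ten; the formyl member lies lower at M06-2X/def2-TZVP, while at ωB97M-V/def2-TZVP no lower member can be named.

How often such an estimate holds was counted on some computed cases of the class; for further cases it may hold less often.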